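`Cl[C:3]#[N+:6][N-:8]c1ccccc1.c1coc([C:1]#[CH:2])n1`

The ring of atoms in which the bonds change has five atoms, C3, N6, N8, C1 and C2, in the reaction `Cl[C:3]#[N+:6][N-:8]c1ccccc1.c1coc([C:1]#[CH:2])n1>>Cl[c:3]1[n:6][n:8](-c2ccccc2)[c:1](-c2ncco2)[cH:2]1`. C3, N6 and N8 make up a three-atom chain in the first molecule. C3 carries a chlorine atom and is drawn with a triple bond to N6, which has a formal positive charge. N6 is joined by a single bond to N8, which has a formal negative charge and carries a phenyl ring. The second molecule is an oxazole, a five-atom ring of three carbons, one oxygen and one nitrogen. The ring carbon between its oxygen and its nitrogen carries C1, and C1 is drawn with a triple bond to C2, the end carbon, which bears one hydrogen. Two bonds form and none breaks. At one end of the three-atom chain, C3-C2 forms and joins the chlorine-bearing carbon to the hydrogen-bearing carbon; at the other end, N8-C1 forms and joins the phenyl-bearing nitrogen to the carbon that carries the oxazole ring. The product holds a new five-atom ring with N6 and N8 as neighbours, and neither nitrogen has a formal charge now. Both triple bonds of the drawing are gone from it. 31 reactions that we have computed ourselves make up a card (the numbers of one class's reactions, counted together) of this reaction's class: each is, as drawn, a 1,3-dipolar cycloaddition of a nitrile imine to an alkyne; all of them pair a nitrile imine with a terminal alkyne; of each the card counts the path that bonds the substituted carbon of the alkyne to the nitrogen end of the dipole; in all they have 17 to 23 non-hydrogen atoms. A barrier counts from the separated molecules; all energies are electronic, at ωB97M-V/def2-TZVP//B3LYP-D3(BJ)/def2-SVP in the gas phase. 3.2 kcal/mol is the card's median barrier, and 1.7 kcal/mol to 7.0 kcal/mol holds eight of ten of its barriers. Tried on its own members, each left out in turn, the median of the others misses the calculated barrier by 2.1 kcal/mol on the mean; 55% of these estimates lie within two kcal/mol. For this reaction, left out of the count, the card says 3.5 kcal/mol. This reaction's own calculation finds a barrier of 2.7 kcal/mol. Among the card's barriers this one lies inside the span that holds eight of ten. At 0.8 kcal/mol too high, the estimate's miss is smaller than the card's mean error of 2.1 kcal/mol. At the saddle point, for C3-C2 the card's middle eight tenths run from 2.26 Å to 2.34 Å, the card's estimate is 2.30 Å, the calculated length 2.34 Å; for N8-C1 the card's middle eight tenths run from 2.55 Å to 2.81 Å, the card's estimate is 2.68 Å, the calculated length 2.67 Å.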